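Begin with what is drawn, and take the diene `CO[C:2]([CH:8]=[CH2:9])=[CH2:6]`. A methoxy group sits on C2, and C2 carries the double bond to the end carbon C6. C2 is also bonded to C8, which carries the second double bond, out to the end carbon C9. And the partner? The dienophile `O=C/[CH:5]=[CH:7]/C(F)(F)F` has two alkene carbons: an aldehyde group sits on C5 and a trifluoromethyl group sits on C7.

Which bonds must change? In every path two bonds form, one from C6 and one from C9. C2-C6 drops to a single bond, C9-C8 drops to a single bond, C7-C5 drops to a single bond and C8-C2 rises to a double bond. The reacting atoms form a ring of six atoms at the transition state of all four paths, and the diene is s-cis there.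

Where is the fork, then? It lies in the pairing of the carbons. On the two meta paths C9-C7 forms and C6-C5 forms, as in `CO[C:2]([CH:8]=[CH2:9])=[CH2:6].O=C/[CH:5]=[CH:7]/C(F)(F)F>>CO[C:2]1=[CH:8][CH2:9][C@@H:7](C(F)(F)F)[C@H:5](C=O)[CH2:6]1`. On the two para paths C9-C5 forms and C6-C7 forms, as in `CO[C:2]([CH:8]=[CH2:9])=[CH2:6].O=C/[CH:5]=[CH:7]/C(F)(F)F>>CO[C:2]1=[CH:8][CH2:9][C@@H:5](C=O)[C@H:7](C(F)(F)F)[CH2:6]1`. Each pairing goes by two names, exo and endo, and that gives you four paths. The two para paths end at one drawn product, `COC1=CC[C@@H](C=O)[C@H](C(F)(F)F)C1`, while the exo meta path ends at `COC1=CC[C@@H](C(F)(F)F)[C@H](C=O)C1` and the endo meta path at `COC1=CC[C@H](C(F)(F)F)[C@@H](C=O)C1`. These two meta products are mirror images, and the hand drawn is arbitrary, since each path gives both enantiomers.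

What would a forecaster say, seeing only these structures? The forecaster reasoned that the methoxy group would enrich C6 above all and leave C9 comparatively plain. It reasoned that the aldehyde and the trifluoromethyl group would make C7 the most electron-poor site of the dienophile. The forecaster expected that the best pairing would join C6 to C7, and that joining C6 to C5 would be a mismatch of polarity. Endo should sit below exo in each pairing because the carbonyl of the aldehyde should gain overlap with the inner diene carbons. The forecaster thought that the split between para and meta would outweigh the split between endo and exo. The forecaster expected that the endo para path would have the lowest barrier, then exo para, then endo meta, then exo meta.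

Barriers are counted from the separated molecules; unless something else is named they are given in electronic energy, in the gas phase, at ωB97M-V/def2-TZVP//B3LYP-D3(BJ)/def2-SVP. The blind forecast that the barriers would rise in the order the endo para path, the exo para path, the endo meta path and the exo meta path holds: in rising order of the barrier in electronic energy above the separated molecules at ωB97M-V/def2-TZVP//B3LYP-D3(BJ)/def2-SVP in the gas phase: the endo para path, 12.0 kcal/mol; the exo para path, 13.5 kcal/mol; the endo meta path, 14.6 kcal/mol; the exo meta path, 16.1 kcal/mol.

Now to the transition states. By bond order is meant the Wiberg bond order in the IAO basis, by charge the IAO charge, at B3LYP-D3(BJ)/def2-SVP. How far have the forming bonds come? The transition state is early in all four paths.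

Start with the meta pairing: C9-C7 stands at 45% of its change in bond order at the transition state of the exo meta path, and C6-C5 stands at 27% of its change in bond order. C9-C7 is further along than C6-C5 at the transition state of the exo meta path. The pair that meets in C6-C5 shows C6 with a charge of -0.33 e at the transition state of the exo meta path and C5 with a charge of -0.19 e.

What about the other meta structure? There, C9-C7 stands at 37% of its change in bond order at the transition state of the endo meta path, and C6-C5 stands at 23% of its change in bond order. You find C6 with a charge of -0.30 e and C5 with a charge of -0.17 e in the pair that meets in C6-C5.

Turn to the para pairing, where C6-C7 stands at 48% of its change in bond order at the transition state of the exo para path, and C9-C5 stands at 18% of its change in bond order. C6-C7 is further along than C9-C5 at the transition state of the exo para path. The pair that meets in C6-C7 shows C6 with a charge of -0.32 e at the transition state of the exo para path and C7 with a charge of -0.14 e.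

And the last structure? Here C6-C7 stands at 37% of its change in bond order at the transition state of the endo para path, and C9-C5 stands at 11% of its change in bond order. At the transition state of the endo para path, C9-C5 is less advanced than C6-C7. In C6-C7 the pair shows C6 with a charge of -0.30 e at the transition state of the endo para path and C7 with a charge of -0.14 e.

What separates the two para paths in energy? The endo para path is favoured over the exo para path, of the paths computed. In the calculation, the barrier in electronic energy above the separated molecules at ωB97M-V/def2-TZVP//B3LYP-D3(BJ)/def2-SVP in the gas phase of the endo para path lies 1.5 kcal/mol below that of the exo para path. Between the two endo paths, the barrier in electronic energy above the separated molecules at ωB97M-V/def2-TZVP//B3LYP-D3(BJ)/def2-SVP in the gas phase of the endo meta path lies 2.6 kcal/mol above that of the endo para path. Across the whole series the calculation has a range of 4.1 kcal/mol between the lowest and the highest value of the barrier in electronic energy above the separated molecules at ωB97M-V/def2-TZVP//B3LYP-D3(BJ)/def2-SVP in the gas phase in the series.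

A second set of barriers comes with the same structures. The calculation holds a 2.7 kcal/mol barrier in electronic energy above the separated molecules at B3LYP-D3(BJ)/def2-SVP in the gas phase on the endo para path and a 4.2 kcal/mol barrier in electronic energy above the separated molecules at B3LYP-D3(BJ)/def2-SVP in the gas phase on the exo para path. Next to these stand a 6.2 kcal/mol barrier in electronic energy above the separated molecules at B3LYP-D3(BJ)/def2-SVP in the gas phase on the endo meta path and an 8.0 kcal/mol barrier in electronic energy above the separated molecules at B3LYP-D3(BJ)/def2-SVP in the gas phase on the exo meta path.

And what do you find on the product side? In rising order of the reaction energy in electronic energy between the separate, relaxed molecules of the two sides at ωB97M-V/def2-TZVP//B3LYP-D3(BJ)/def2-SVP in the gas phase: the endo para path, -50.4 kcal/mol, and the exo para path, -50.4 kcal/mol, and the endo meta path, -50.1 kcal/mol, about the same; the exo meta path, -48.7 kcal/mol. The gap between the two meta products can only come from the conformers computed.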